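`O=[N+]([O-])c1cccc(-[c:4]2[n:5][n:7][cH:9][n:10][n:1]2)c1.CO[C:6]#[CH:8]>>CO[C:6]1=[CH:8][C@@H:9]2[N:7]=[N:5][C@@:4]1(c1cccc([N+](=O)[O-])c1)[N:1]=[N:10]2`

`O=[N+]([O-])c1cccc(-[c:4]2[n:5][n:7][cH:9][n:10][n:1]2)c1.C[C:6]#[CH:8]>>C[C:6]1=[CH:8][C@@H:9]2[N:7]=[N:5][C@@:4]1(c1cccc([N+](=O)[O-])c1)[N:1]=[N:10]2`

The two reactions shown share their class: either one, taken from left to right as drawn, is a Diels-Alder reaction of an azine with an alkyne.

Same in both, the methoxy member and the methyl member: the left-hand side holds two separate molecules, an azine and an alkyne. The azine is a six-membered ring running C4, N5, N7, C9, N10, N1, with a nitrophenyl group on C4 and a hydrogen on C9. The alkyne has its triple bond between C6 and C8, and C8 carries a hydrogen. The right-hand side is one bicyclic molecule. New bonds to keep straight: C4-C6 and C9-C8, two carbon-carbon single bonds absent on the left. On the right, C4 and C9 are the bridgeheads, linked by three two-atom bridges: N5-N7, N1-N10 and C6-C8. Nothing is gone outright: every atom pair bonded on the left is still bonded on the right. As drawn on the right, N1-N10 and N5-N7 are double bonds; C4-N1, C4-N5, N7-C9 and N10-C9 are single bonds; C6-C8 is a double bond where the left has a triple bond. The one changed group: a methoxy group, attached through its oxygen, in the methoxy member, and a methyl group in the methyl member. On both sides it stands directly on C6, an atom whose bonds change: on the left C6 is an alkyne carbon, on the right a bridge carbon bonded to C4 and double-bonded to C8.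

For both members the reaction energy is taken between the separate, relaxed molecules of the two sides, right-hand side less left-hand side; the four numbers rest on the structures optimised at B3LYP-D3(BJ)/def2-SVP, on which the harmonic frequencies are computed at the same level; which member has the lower, that is the more negative, reaction energy is said only for differences above 1.0 kcal/mol; the reaction energies compared come from the single level B3LYP-D3(BJ)/def2-SVP, for the gas phase; a molecule's zero-point-corrected energy takes in, beside the electronic energy, the energy that its harmonic vibrations keep at absolute zero.

In electronic energy the reaction energy of the methoxy member is -44.7 kcal/mol and that of the methyl member -36.2 kcal/mol; the two differ by 8.5 kcal/mol, with the methoxy member the lower.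

In the zero-point-corrected energy, -41.5 kcal/mol is computed as the reaction energy of the methoxy member, -32.9 kcal/mol as that of the methyl member: a difference of 8.6 kcal/mol, and the methoxy member lies lower.

The methyl member's reaction energy less the methoxy member's equals the energy of an exchange on paper, in which the methyl member's reaction runs forwards and the methoxy member's backwards.

On going from electronic energy to the zero-point-corrected energy the reaction energy of the methoxy member shifts by +3.2 kcal/mol, the one of the methyl member by +3.3 kcal/mol; the difference between the two changes by 0.1 kcal/mol, from +8.5 kcal/mol to +8.6 kcal/mol.

In this class, where 100 pairs of 84 reactions are counted, signs aside, the median is 3.5 kcal/mol for a reaction energy's shift and 0.3 kcal/mol for a difference's change, and 0.5 kcal/mol bounds the change in eight pairs out of ten; a lower member can be named in electronic energy in 82 pairs: in the zero-point-corrected energy the same member is lower in 75, the other in none, and the call is too close in 7; this pair was itself counted for the class.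

For a pair of the class that was not counted, the difference in electronic energy is kept as the estimate in the zero-point-corrected energy, with 0.5 kcal/mol either way covering eight cases out of ten; in 75 of the 82 ranked pairs the lower member stays the same; a difference changes by 0.3 kcal/mol in the median, a reaction energy on its own shifts by 3.5 kcal/mol: at least twice as much; what is measured is the change of the kind of energy, not the error of the harmonic treatment.

Held against that rule, this pair's difference changes by 0.1 kcal/mol, within the rule's 0.5 kcal/mol; the methoxy member stays the lower member, in electronic energy and in the zero-point-corrected energy.

How often such an estimate holds was counted on some computed cases of the class; for further cases it may hold less often.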